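Let us start with what stands on the board. The diene is `CC[C:3]1=[CH:6][CH:1]=[CH:5]C1`, a five-membered ring whose two double bonds run C3-C6 and C1-C5, with an ethyl group on C3 and a ring methylene group joining C3 to C5. Its partner is `[CH2:2]=[CH:7]C#N`, in which the cyano group sits on C7 and C2 is a bare methylene end. Two bonds form, C3-C7 and C5-C2, and in the same step C6-C1 rises to a double bond. C3-C6, C1-C5 and C7-C2 each drop to a single bond. The reacting atoms close a ring of six at the transition state, and the path we follow is the exo one, leading to `CC[C@]12C=C[C@H](C[C@H]1C#N)C2`.

What would one say without a computer? The forecaster reasoned that the ring already fixes the diene in the arrangement needed for the addition, so that the barrier should stay low. It reasoned that the ethyl group would feed electron density into the diene and that the cyano group would pull density out of the alkene. For the reaction energy, the forecaster argued that two new sigma bonds would outweigh two lost pi bonds, and that the cost of the bicyclic cage and of the lost conjugation would take back only part of that gain.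

Now we need an energy, and a convention for it: what follows is electronic energy at ωB97M-V/def2-TZVP on geometries from B3LYP-D3(BJ)/def2-SVP in the gas phase wherever nothing else is named, with each barrier counted from the separated molecules. For the saddle point we then write down a barrier of 12.5 kcal/mol in electronic energy above the separated molecules at ωB97M-V/def2-TZVP//B3LYP-D3(BJ)/def2-SVP in the gas phase. The blind forecast of 15.0 kcal/mol for the barrier in electronic energy above the separated molecules at ωB97M-V/def2-TZVP//B3LYP-D3(BJ)/def2-SVP in the gas phase came out 2.5 kcal/mol too high. On the product side the calculation gives a reaction energy of -32.2 kcal/mol in electronic energy between the separate, relaxed molecules of the two sides at ωB97M-V/def2-TZVP//B3LYP-D3(BJ)/def2-SVP in the gas phase. About that energy, the blind forecast of -31.0 kcal/mol for the reaction energy in electronic energy between the separate, relaxed molecules of the two sides at ωB97M-V/def2-TZVP//B3LYP-D3(BJ)/def2-SVP in the gas phase came out 1.2 kcal/mol too high, which counts as a hit.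

That was one number for the climb, and the same saddle point carries others. With the vibrational ground level included we get a barrier of 14.6 kcal/mol in electronic energy with zero-point energy above the separated molecules at ωB97M-V/def2-TZVP//B3LYP-D3(BJ)/def2-SVP in the gas phase. The enthalpy of activation is the difference in heat content between the saddle point and the reactants, with thermal terms added on top of the zero-point energy. Here it comes out as a barrier of 13.8 kcal/mol in enthalpy above the separated molecules at ωB97M-V/def2-TZVP//B3LYP-D3(BJ)/def2-SVP in the gas phase. The next kind on the board is a barrier of 27.5 kcal/mol in free energy (harmonic, 1 atm) above the separated molecules at ωB97M-V/def2-TZVP//B3LYP-D3(BJ)/def2-SVP in the gas phase. Treating the soft vibrations differently leaves us with a barrier of 27.8 kcal/mol in free energy (low modes after Grimme, 1 atm) above the separated molecules at ωB97M-V/def2-TZVP//B3LYP-D3(BJ)/def2-SVP in the gas phase. Changing the standard state as well, we arrive at a barrier of 25.9 kcal/mol in free energy (low modes after Grimme, 1 M) above the separated molecules at ωB97M-V/def2-TZVP//B3LYP-D3(BJ)/def2-SVP in the gas phase.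

Next we keep the geometries and swap the level: the barrier in electronic energy above the separated molecules in the gas phase, always with the saddle point and the minima on both sides as optimised at B3LYP-D3(BJ)/def2-SVP, comes to 6.5 kcal/mol at B3LYP-D3(BJ)/def2-SVP, 5.4 kcal/mol at B3LYP-D3(BJ)/6-31G(d), 10.0 kcal/mol at M06-2X/6-311+G(d,p) and 12.5 kcal/mol at ωB97M-V/def2-TZVP. Against the geometry's own level, in electronic energy in the gas phase, the change from B3LYP-D3(BJ)/def2-SVP to B3LYP-D3(BJ)/6-31G(d)//B3LYP-D3(BJ)/def2-SVP lowers the barrier, counted from the separated molecules, by 1.1 kcal/mol. Likewise, in electronic energy in the gas phase, the change from B3LYP-D3(BJ)/def2-SVP to M06-2X/6-311+G(d,p)//B3LYP-D3(BJ)/def2-SVP raises the barrier, counted from the separated molecules, by 3.5 kcal/mol.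

The medium comes at the end. For acetonitrile, going from the gas phase to the SMD (solvation model based on density) continuum model of acetonitrile at B3LYP-D3(BJ)/def2-SVP, in electronic energy, moves the barrier, counted from the separated molecules, by 0.7 kcal/mol, which counts as about the same. For toluene, going from the gas phase to the SMD (solvation model based on density) continuum model of toluene at B3LYP-D3(BJ)/def2-SVP, in electronic energy, raises the barrier, counted from the separated molecules, by 1.1 kcal/mol.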